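The question is how this step runs: which bonds change, in what order, and how high the barrier stands.

In `Br[C:10]([CH:2]=[C:8]=[O:9])=[O:6].C[C:3]#[C:5]C>>C[c:3]1[o:6][c:10](Br)[cH:2][c:8](=[O:9])[c:5]1C`, C10 bears the bromine and the carbonyl oxygen O6. Its neighbour C2 carries one hydrogen and links C10 to C8, the ketene carbon, which holds O9. In the second reactant, `C[C:3]#[C:5]C`, the alkyne carbons C3 and C5 each carry a methyl group. Two bonds form, O6-C3 and C8-C5. The drawn product holds a six-membered ring, and O9 stays on C8 as a ring ketone. As drawn, from left to right, this step is a [4+2] cycloaddition of an alpha-oxoketene with an alkyne to a 4H-pyran-4-one.

From the structures one would expect two very different bonds. The forecaster reasoned that C8 would be strongly electrophilic and open to attack by the methyl-substituted alkyne. It thought O6 a weak nucleophile toward an alkyne carbon. It argued that C3 would become a good electrophile only once positive charge had built up through the first carbon-carbon bond. The forecaster expected C8-C5 to form first and O6-C3 to close afterward. That should give a path in two stages through a single transition state. The forecaster reasoned that the unactivated alkyne and the reluctant closure at oxygen would fix the height of the barrier. The forecaster judged that a transition state with one bond ahead of the other would sit roughly midway along the path and count as central.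

Unless something else is named, an energy here is an electronic energy at B3LYP-D3(BJ)/def2-SVP in the gas phase, and a barrier is counted from the complex of the two partners. Bond orders are Wiberg bond orders in the IAO basis.

Look at the atom pairs O6 and C3, C8 and C5: 1% into the stretch of the path in which the bonds change, the electronic energy at B3LYP-D3(BJ)/def2-SVP in the gas phase stands at 10.4 kcal/mol above the complex of the two partners; O6-C3 is 2.66 Å long (bond order 0.01), C8-C5 is 2.46 Å long (0.10).

Where does the transition state lie? The transition state comes at 38% of the stretch of the path in which the bonds change. As for its position by bond order, the blind forecast that the transition state would be central does not hold: the two forming bonds have made 32% of their change in bond order at the transition state, on average: by that measure (under 40% early, over 60% late) it is early; where it lies on the way, in per cent of the stretch, is another measure.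

What do the same two pairs show at that saddle point? 38% into the stretch of the path in which the bonds change, the electronic energy at B3LYP-D3(BJ)/def2-SVP in the gas phase stands at 18.3 kcal/mol above the complex of the two partners; O6-C3 is 2.45 Å long (bond order 0.08), C8-C5 is 1.76 Å long (0.59). C8-C5 is further along than O6-C3 at the transition state.

How high is the saddle point? The calculation gives a 24.5 kcal/mol barrier in electronic energy above the complex of the two partners at ωB97M-V/def2-TZVP//B3LYP-D3(BJ)/def2-SVP in the gas phase. The path's own profile carries an 18.3 kcal/mol barrier in electronic energy above the complex of the two partners at B3LYP-D3(BJ)/def2-SVP in the gas phase. The blind forecast of 22.0 kcal/mol for the barrier in electronic energy above the complex of the two partners at B3LYP-D3(BJ)/def2-SVP in the gas phase lies 3.7 kcal/mol over the calculated value.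

Do the two forming bonds change together or one after the other? C8-C5 reaches half of its change at 33% of the stretch of the path in which the bonds change, and O6-C3 reaches half of its change at 74% of that stretch. The blind forecast that C8-C5 would change before O6-C3 along the path holds: along the path C8-C5 changes before O6-C3.

How many stages does the path run in? The forecast that the path would run in two stages does not hold: along the path the bonds change in one stage.

Turn again to O6-C3 and C8-C5: 75% into the stretch of the path in which the bonds change, the electronic energy at B3LYP-D3(BJ)/def2-SVP in the gas phase stands at 7.6 kcal/mol above the complex of the two partners; O6-C3 is 1.91 Å long (bond order 0.54), C8-C5 is 1.55 Å long (0.90). At 75% of that stretch the path is not yet at its end: the energy there lies 51.2 kcal/mol above the minimum at the product end of the path. The calculation finds a -43.6 kcal/mol reaction energy in electronic energy between the minima at the two ends of the path at B3LYP-D3(BJ)/def2-SVP in the gas phase.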